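Start with what is drawn. The first molecule, `c1ccc([C:2]#[N+:6][S-:5])cc1`, has a phenyl ring on C2, with C2 triply bonded to N6 and S5 at the open end, a formal plus on N6 and a formal minus on S5. The second molecule, `CC/[CH:7]=[CH:1]/C`, is a plain alkene: C7 carries an ethyl group, C1 carries a methyl group, and each of these two carbons keeps one hydrogen. The whole difference between the alkene ends is one extra carbon in a chain.

On the first molecule, the two ends that can bond are C2 and S5. Each must reach one alkene carbon, and that gives a fork. Path 2 pairs C2 with C7 and S5 with C1, and leads to `CC[C@H:7]1[C:2](c2ccccc2)=[N:6][S:5][C@@H:1]1C`. Path 1 pairs C2 with C1 and S5 with C7, and leads to `CC[C@@H]1SN=C(c2ccccc2)[C@H]1C`. Both products are drawn as a five-membered ring of sulfur, nitrogen and three carbons. In each, two new bonds form, the alkene bond drops to a single bond, and the carbon-nitrogen triple bond is drawn as a double bond, while the sulfur-nitrogen bond stays in place. What differs is the neighbour: path 2 puts the ethyl-bearing carbon beside the phenyl-bearing carbon and the methyl-bearing carbon on sulfur, and path 1 swaps them.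

The forecaster reasoned that ethyl and methyl would donate electron density to nearly the same extent. It reasoned that neither alkene end would then be distinctly more nucleophilic or electrophilic. The forecaster thought that the polarised ends of the first molecule would have nothing to select between. The forecaster reasoned that the phenyl-bearing carbon would feel the longer chain slightly more than sulfur would. The forecaster expected that path 1 would sit a little lower and that the two barriers would still be effectively the same.

Energies enter here, and unless something else is named, barriers are counted from the separated molecules and given in electronic energy, in the gas phase, at ωB97M-V/def2-TZVP//B3LYP-D3(BJ)/def2-SVP. On the two heights, the blind forecast that the two barriers would come out about the same holds: the barrier in electronic energy above the separated molecules at ωB97M-V/def2-TZVP//B3LYP-D3(BJ)/def2-SVP in the gas phase on path 2, 10.8 kcal/mol, and that on path 1, 11.1 kcal/mol, are about the same.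

Next, the geometry where each ring is closing. The calculation shows lengths of 2.24 Å for C2-C7 and 2.78 Å for S5-C1 at the transition state of path 2, and for the rival pairing the optimised structure has lengths of 2.25 Å for C2-C1 and 2.77 Å for S5-C7 at the transition state of path 1. To say how far those bonds have come, one more convention is needed: the bond orders are of Wiberg's kind, in the IAO basis, at B3LYP-D3(BJ)/def2-SVP. On the route that joins C2 to C7, C2-C7 has made 30% of its change in bond order at the transition state of path 2, and S5-C1 has made 25% of its change in bond order. On the route that joins C2 to C1, C2-C1 has made 29% of its change in bond order at the transition state of path 1, and S5-C7 has made 25% of its change in bond order. The transition state is early in both paths.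

Back to the heights, now set against each other: the barrier in electronic energy above the separated molecules at ωB97M-V/def2-TZVP//B3LYP-D3(BJ)/def2-SVP in the gas phase of path 1 and that of path 2 lie 0.3 kcal/mol apart, which counts as about the same. Path 2 and path 1 lie too close to name a winner.

The two rings can also be compared as products: the reaction energy in electronic energy between the separate, relaxed molecules of the two sides at ωB97M-V/def2-TZVP//B3LYP-D3(BJ)/def2-SVP in the gas phase on path 2, -52.1 kcal/mol, and that on path 1, -52.5 kcal/mol, are about the same. Last, the barriers can be read again from the method that supplied the geometries: the barrier in electronic energy above the separated molecules at B3LYP-D3(BJ)/def2-SVP in the gas phase on path 2, 5.9 kcal/mol, and that on path 1, 6.2 kcal/mol, are about the same.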